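`[OH+]=C([CH:8]=[CH2:1])[C:4](C(F)F)=[CH2:5]`

A: C1-C5 is the one new bond, and it joins the two methylene ends of `[CH2:1]=[CH:8]C(=[OH+])[C:4](=[CH2:5])C(F)F`. C1-C8 drops to a single bond, and C4-C5 drops to a single bond.

B: Walk me along the chain of the reactant.

A: C1 is double-bonded to C8, and C8 is bonded to the carbon bearing the oxygen. That carbon also bears C4, which carries the difluoromethyl group and is double-bonded to C5. The formal positive charge stands on the oxygen.

B: And the product side?

A: `OC1=[C:4](C(F)F)[CH2:5][CH2:1][CH+:8]1` is a ring of five carbons: C1, C5, C4, C8 and the carbon bearing the oxygen. The drawn double bond now stands between C4 and that carbon, the oxygen is a hydroxyl group, and the formal positive charge stands on C8.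

B: Where does the saddle point between these two structures come from?

A: The saddle point and the minima on both sides were optimised at B3LYP-D3(BJ)/def2-SVP. Every other level here is a single point on those geometries.

B: Then the open questions are plain. How high is this barrier at each level, and how far does the number differ from one level to another?

A: One convention for all that comes: energies are given in electronic energy at B3LYP-D3(BJ)/def2-SVP in the gas phase, unless something else is named, and a barrier is counted from the reactant at its lowest located minimum.

B: Shifts before barriers, then. What comes with the level that has another basis set?

A: Going from B3LYP-D3(BJ)/def2-SVP to B3LYP/6-31G(d)//B3LYP-D3(BJ)/def2-SVP, in electronic energy in the gas phase, moves the barrier, counted from the reactant at its lowest located minimum, by 0.7 kcal/mol, which counts as about the same (this shift includes the effect of dropping the dispersion correction).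

B: And with another functional on the same basis set?

A: Going from B3LYP-D3(BJ)/def2-SVP to PBE0-D3(BJ)/def2-SVP//B3LYP-D3(BJ)/def2-SVP, in electronic energy in the gas phase, lowers the barrier, counted from the reactant at its lowest located minimum, by 2.7 kcal/mol.

B: The remaining level has its own functional and its own basis set. What comes with that one?

A: Going from B3LYP-D3(BJ)/def2-SVP to ωB97M-V/def2-TZVP//B3LYP-D3(BJ)/def2-SVP, in electronic energy in the gas phase, lowers the barrier, counted from the reactant at its lowest located minimum, by 1.1 kcal/mol.

B: Now the barriers themselves, in that same order.

A: The barrier in electronic energy above the reactant at its lowest located minimum in the gas phase, always with the saddle point and the minima on both sides as optimised at B3LYP-D3(BJ)/def2-SVP, comes to 21.1 kcal/mol at B3LYP-D3(BJ)/def2-SVP, 21.8 kcal/mol at B3LYP/6-31G(d), 18.4 kcal/mol at PBE0-D3(BJ)/def2-SVP and 20.0 kcal/mol at ωB97M-V/def2-TZVP.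

B: That leaves the two ends of the step. What separates the open-chain cation from the ring, starting at the level of the geometries?

A: The calculation has a reaction energy in electronic energy between the separate, relaxed molecules of the two sides at B3LYP-D3(BJ)/def2-SVP in the gas phase that comes to -2.3 kcal/mol.

B: And with the other basis set?

A: Next comes a reaction energy in electronic energy between the separate, relaxed molecules of the two sides at B3LYP/6-31G(d)//B3LYP-D3(BJ)/def2-SVP in the gas phase that comes to -1.7 kcal/mol.

B: The other functional on the same basis set?

A: For that one the step shows a reaction energy in electronic energy between the separate, relaxed molecules of the two sides at PBE0-D3(BJ)/def2-SVP//B3LYP-D3(BJ)/def2-SVP in the gas phase that comes to -8.8 kcal/mol.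

B: And the remaining level?

A: There the ring and the open chain stand apart by a reaction energy in electronic energy between the separate, relaxed molecules of the two sides at ωB97M-V/def2-TZVP//B3LYP-D3(BJ)/def2-SVP in the gas phase that comes to -3.9 kcal/mol.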